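`CCOC(=O)[C:7](=[O:10])[CH:3]=[C:9]=[O:8].C[C:2](C(F)(F)F)=[O:1]>>CCOC(=O)[C:7]1=[CH:3][C:9](=[O:8])[O:1][C@:2](C)(C(F)(F)F)[O:10]1`

`Clc1ccc([C:7]([CH:3]=[C:9]=[O:8])=[O:10])cc1.C[C:2](C(F)(F)F)=[O:1]>>C[C@@:2]1(C(F)(F)F)[O:10][C:7](c2ccc(Cl)cc2)=[CH:3][C:9](=[O:8])[O:1]1`

The pair shown is made of two reactions of a single class: from left to right as drawn, a [4+2] cycloaddition of an alpha-oxoketene with a carbonyl compound to a 1,3-dioxin-4-one each time.

Same in both, on the left-hand side: the ketone `C[C:2](=[O:1])C(F)(F)F`, where C2 carries a methyl and a trifluoromethyl group and is doubly bonded to O1. Its partner in each reaction is a chain in which C7 is doubly bonded to O10 and singly bonded to C3; C3 carries one hydrogen and is doubly bonded to C9, and C9 is doubly bonded to O8. The right-hand side of each reaction is one molecule with a six-membered ring. Going round it: O1, C2, O10, C7, C3, C9.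

New bonds, the same in both members: O10-C2 forms and C9-O1 forms. C7-C3 rises to a double bond. Three double bonds of the left-hand side are gone: O10-C7, C3-C9 and C2-O1 each drops to a single bond.

One group changes. In the ethoxycarbonyl member, C7 carries an ester group, attached through its carbonyl carbon. In the 4-chlorophenyl member, C7 carries a benzene ring, attached through a ring carbon, with chlorine para to that carbon. On the left-hand side the group stands on C7, the carbon doubly bonded to O10. On the right-hand side it stands on C7 again, now a ring atom doubly bonded to C3. Either way, the group sits directly on an atom whose bonds change. The ethyl part of the ester and the chlorine lie further off.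

A difference of 1.0 kcal/mol or less is too close to call; above that, the lower reaction energy is the more negative or less positive one; one definition serves both members: right-hand side less left-hand side, taken between the separate, relaxed molecules of the two sides; at neither level is a structure relaxed again: reactants and products stand as optimised at B3LYP-D3(BJ)/def2-SVP; neither the kind of energy nor the medium changes: each number is an electronic reaction energy in the gas phase.

For the reaction energy at M06-2X/def2-TZVP the calculation returns -29.3 kcal/mol for the ethoxycarbonyl member and -32.3 kcal/mol for the 4-chlorophenyl member; the 4-chlorophenyl member's reaction energy is the lower of the two, by 3.0 kcal/mol.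

The reaction energies at ωB97M-V/def2-TZVP are -27.5 kcal/mol (the ethoxycarbonyl member) and -30.4 kcal/mol (the 4-chlorophenyl member): the 4-chlorophenyl member is lower in reaction energy by 2.9 kcal/mol.

The difference, the 4-chlorophenyl member's reaction energy less the ethoxycarbonyl member's, is itself a reaction energy: that of a formal exchange, the 4-chlorophenyl member's reaction run forwards and the ethoxycarbonyl member's run backwards.

The shifts from M06-2X/def2-TZVP to ωB97M-V/def2-TZVP are +1.8 kcal/mol (the ethoxycarbonyl member) and +1.9 kcal/mol (the 4-chlorophenyl member): the difference goes from -3.0 kcal/mol to -2.9 kcal/mol, a change of 0.1 kcal/mol.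

The count for this class covers 824 pairs built from 468 reactions: 0.3 kcal/mol is the median size of a difference's change, 1.9 kcal/mol that of a reaction energy's shift; in eight pairs out of ten the change is 0.5 kcal/mol or less; ranking is possible at M06-2X/def2-TZVP for 567 pairs: at ωB97M-V/def2-TZVP the ranking comes out the same in 527, opposite in none, too close to call in 40; this pair is part of that count.

Looking ahead to the next pair of this class, take the difference as it stands at M06-2X/def2-TZVP and use that value at ωB97M-V/def2-TZVP: eight pairs out of ten stay within 0.5 kcal/mol; in 527 of the 567 ranked pairs the lower member stays the same; single reaction energies are shifted at least twice as much, 1.9 kcal/mol against 0.3 kcal/mol in the median; whether either level is right in itself, these counts do not say.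

For this pair the rule is off by 0.1 kcal/mol, a miss within the 0.5 kcal/mol that covers eight pairs in ten; the 4-chlorophenyl member stays the lower member, at M06-2X/def2-TZVP and at ωB97M-V/def2-TZVP.

How often such an estimate holds was counted on some computed cases of the class; for further cases it may hold less often.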